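Student: In the shift that takes `C/[CH:8]=[CH:7]\[CH2:4][O:3]/[CH:6]=[CH:9]/c1ccoc1` to `C[C@H:8]([CH:7]=[CH2:4])[C@@H:9](c1ccoc1)[CH:6]=[O:3]`, which bond changes ahead of the other, and how high is the climb?

Tutor: Start with what the drawn structures show. The chain of reacting atoms runs C8, C7, C4, O3, C6, C9. C8 carries a methyl group and is doubly bonded to C7. C4 is a methylene group that links C7 to the ether oxygen O3. On the other side of O3 stands C6, doubly bonded to C9, and C9 carries a furan ring, attached through a ring carbon that is not next to the ring oxygen. In the product O3-C4 is lost and C9-C8 is a new bond. C6-O3 rises to a double bond, the aldehyde, and C4-C7 rises to a double bond, the terminal vinyl group. C9-C6 drops to a single bond, and C7-C8 drops to a single bond. C8 and C9 both end up as stereocentres. At the transition state the reacting atoms form a ring of six atoms, in the chair shape.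

What would one expect from the structures alone? A forecaster who saw no number reasoned that the furan ring on C9 could stabilise whatever radical-like or partial charge develops there. It thought that the methyl group on C8 would mildly support positive character at the allyl end. The barrier should then lie somewhat below that of the bare parent ether. On the sequence, the forecaster argued that the oxygen lone pair would make the carbon-oxygen cleavage the easier event, so that this cleavage should run ahead of the carbon-carbon bond. It reasoned that the furan ring would delay the carbon-carbon bond further by drawing electron density away from it. The forecaster pictured a central transition state, with both bonds at intermediate lengths. It also expected a single stage without a hidden intermediate, since it thought that no polar medium or strong donor was there to pull the two events apart.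

Now walk along the path. Two conventions come in here. For the energies, barriers are counted from the minimum at the reactant end of the path; unless something else is named they are given in electronic energy, in the gas phase, at B3LYP-D3(BJ)/def2-SVP. For the bonds, the charges are IAO charges and the bond orders are of Wiberg's kind, in the IAO basis.

Look at the two ends of the chain on the way up to the top: at 25% of the stretch of the path in which the bonds change the electronic energy at B3LYP-D3(BJ)/def2-SVP in the gas phase is 21.2 kcal/mol above the minimum at the reactant end of the path, with C9-C8 at 2.60 Å (bond order 0.13), O3-C4 at 1.83 Å (0.56). Where the top itself lies is the next question, and the transition state comes at 39% of the stretch of the path in which the bonds change. On its place among the bond changes, the blind forecast that the transition state would be central holds: judged by how far the bond changes have come, the transition state is central.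

The height of the top is a barrier in electronic energy above the minimum at the reactant end of the path at B3LYP-D3(BJ)/def2-SVP in the gas phase that comes to 23.1 kcal/mol. A second level on the same geometry yields a barrier in electronic energy above the minimum at the reactant end of the path at ωB97M-V/def2-TZVP//B3LYP-D3(BJ)/def2-SVP in the gas phase that comes to 29.7 kcal/mol. As for the height, the blind forecast of 27.0 kcal/mol for the barrier in electronic energy above the minimum at the reactant end of the path at B3LYP-D3(BJ)/def2-SVP in the gas phase lies 3.9 kcal/mol over the calculated value.

Beyond the top, watch the same two distances again: at 48% of the stretch of the path in which the bonds change the electronic energy at B3LYP-D3(BJ)/def2-SVP in the gas phase is 22.3 kcal/mol above the minimum at the reactant end of the path, with C9-C8 at 2.39 Å (bond order 0.33), O3-C4 at 2.13 Å (0.25).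

That leaves your question about the sequence. O3-C4 is half changed at 31% of the stretch of the path in which the bonds change, and C9-C8 is half changed at 61% of that stretch. The blind forecast that O3-C4 would change before C9-C8 along the path holds: along the path O3-C4 changes before C9-C8. The shape of the path is the remaining matter: the forecast that the path would run in one stage holds: along the path the bonds change in one stage.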